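Which bonds have to be made and broken in `CCC(=O)/[CH:7]=[CH:5]/[CH:3]=[CH:4]\[CH:2]=[C:10]=[O:9]>>CCC(=O)[C@@H:7]1[CH:5]=[CH:3][CH:4]=[CH:2][C:10]1=[O:9]`? The step drawn here, read from left to right, is a six-electron ring closure of a dienylketene to a cyclohexa-2,4-dienone.

C10-C7 is the one bond that forms, and every other drawn change lies in the order of a bond along the chain.

What does the reactant hold at its two ends? C10 is the ketene carbon: it carries O9 by a double bond and C2 by a double bond. C7 is the other end of the chain of six carbons; it bears one hydrogen and a propanoyl group, and it carries C5 by a double bond. Along the chain, C5 and C2 stand cis across the double bond between C3 and C4, and the propanoyl group and C3 stand trans across the double bond between C7 and C5.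

Which orders change along the chain? C5-C7 drops to a single bond; C3-C5 rises to a double bond; C4-C3 drops to a single bond; C2-C4 rises to a double bond; C10-C2 drops to a single bond.

What is new in the product? A six-membered carbon ring, closed by C10-C7. C7 is now a stereocentre with the hydrogen, the propanoyl group, C5 and C10 on it, and C10 is now a ring ketone carbon bearing O9.

Barriers from the reactant at its lowest located minimum, in electronic energy, in the gas phase, on geometries optimised at B3LYP-D3(BJ)/def2-SVP. This step's barrier is 14.6 kcal/mol at M06-2X/def2-TZVP and 13.5 kcal/mol at ωB97M-V/def2-TZVP: it moves by -1.1 kcal/mol. In its class, 115 steps computed alike, the same change comes to -0.7 kcal/mol in the median and to between -1.1 kcal/mol and -0.4 kcal/mol in eight of ten: this step lies at the lower edge of that span. The barrier at ωB97M-V/def2-TZVP of a next step computed alike is estimated by its barrier at M06-2X/def2-TZVP with the class's median added, give or take 0.4 kcal/mol: eight of ten or more of the counted steps lay inside. Taken as it is, this step's barrier at M06-2X/def2-TZVP misses the one at ωB97M-V/def2-TZVP by 1.1 kcal/mol; the class's median added gives a sum of 13.9 kcal/mol, 0.4 kcal/mol away: within the allowance. The 115 steps counted include this step.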